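How close can someone get to this boron step from the structures alone, with no calculation at hand?

Start with what the forecaster could see, and what it could not. It had the two structures, the bonds that change, the level and the medium, and it had no number from the calculation. The reaction as drawn is `CC[C:8](=[O:4])[CH2:3][B:2](C)C>>CC[C:8]([O:4][B:2](C)C)=[CH2:3]`. As drawn, from left to right, this step is a 1,3-shift of boron from carbon to oxygen in an alpha-boryl ketone.

Read the drawing slowly with me. On the left, B2 is bonded to C3, C3 is bonded to C8, and C8 carries the doubly bonded O4. On the right, B2 is bonded to O4, and C8 is joined to C3 by a double bond. B2-O4 forms and B2-C3 breaks. C8-O4 drops to a single bond, and C3-C8 rises to a double bond. The two methyl groups stay on boron, and the ethyl group stays on C8.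

Now follow the forecaster through those structures. The forecaster pictured boron as a strong Lewis acid with an empty orbital well placed for the lone pair of O4. It reasoned that boron would coordinate oxygen at an early point, and that the cyclic transition state would be polar and unlike a radical; it guessed a figure for the barrier from that. The forecaster reasoned that the boron-oxygen bond would be much stronger than the boron-carbon bond, and that the step should be strongly exothermic. Such a step should have a transition state that resembles the reactant. The forecaster concluded that the transition state would be early. It expected B2-C3 to be only moderately stretched. It also expected B2-O4 to stay appreciably longer than its final length. It reasoned that B2-O4 would still be the shorter of the two, because boron-oxygen bonds should be intrinsically short. The forecaster guessed a number for each of the two distances.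

Now let us take the calculation, one item at a time. The energies need a convention, and here it is: barriers are counted from the reactant at its lowest located minimum; unless something else is named they are given in electronic energy, in the gas phase, at ωB97M-V/def2-TZVP//B3LYP-D3(BJ)/def2-SVP.

What does a continuum medium do to the climb? Going from the gas phase to the SMD (solvation model based on density) continuum model of toluene at B3LYP-D3(BJ)/def2-SVP, in electronic energy, moves the barrier, counted from the reactant at its lowest located minimum, by 0.3 kcal/mol, which counts as about the same. Going from the gas phase to the SMD (solvation model based on density) continuum model of acetonitrile at B3LYP-D3(BJ)/def2-SVP, in electronic energy, moves the barrier, counted from the reactant at its lowest located minimum, by 0.4 kcal/mol, which counts as about the same.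

Now for the height itself, scored with several functionals. The barrier in electronic energy above the reactant at its lowest located minimum in the gas phase, always with the saddle point and the minima on both sides as optimised at B3LYP-D3(BJ)/def2-SVP, comes to 10.8 kcal/mol at B3LYP-D3(BJ)/def2-SVP, 11.2 kcal/mol at B3LYP-D3(BJ)/6-31G(d), 8.1 kcal/mol at PBE0-D3(BJ)/def2-SVP, 11.6 kcal/mol at ωB97X-D/def2-TZVP and 9.1 kcal/mol at ωB97M-V/def2-TZVP. The blind forecast of 12.0 kcal/mol for the barrier in electronic energy above the reactant at its lowest located minimum at ωB97M-V/def2-TZVP//B3LYP-D3(BJ)/def2-SVP in the gas phase lies 2.9 kcal/mol over the calculated value.

A word on the course of the path comes next. The path runs in one stage.

Let us go to the distances, beginning with the breaking bond. The calculation has B2-C3 measuring 1.60 Å at the reactant end of the path. Next comes B2-C3 measuring 1.88 Å at the transition state. The forecast of 1.80 Å for B2-C3 is 0.08 Å shorter than the calculated value and counts as a hit.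

Take the forming bond in the same way. The optimised structure has B2-O4 measuring 1.57 Å. The forecast of 1.72 Å for B2-O4 is 0.15 Å longer than the calculated value and counts as a hit. The path ends with B2-O4 measuring 1.37 Å at the product end of the path.

Distances alone leave one question open, and for it we need a scale: bond orders are Wiberg bond orders in the IAO basis and charges are IAO charges, at B3LYP-D3(BJ)/def2-SVP. Look at the atoms one by one, and start with boron, where the calculation has B2 with a charge of 0.37 e at the reactant end of the path and B2 with a charge of 0.33 e at the transition state. The oxygen comes with O4 with a charge of -0.41 e at the reactant end of the path and O4 with a charge of -0.36 e at the transition state. The carbon that boron leaves comes with C3 with a charge of -0.44 e at the reactant end of the path and C3 with a charge of -0.44 e at the transition state.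

Then the bonds themselves. The saddle point carries a B2-O4 bond order of 0.71 and a B2-C3 bond order of 0.56. In the carbon and oxygen part of the molecule we find a C3-C8 bond order of 1.32 and a C8-O4 bond order of 1.34.

Now put those orders on a scale from one end of the path to the other. B2-O4 has made 58% of its change in bond order, and B2-C3 has made 43% of its change in bond order. At the transition state, B2-O4 is further along than B2-C3. On average the two forming and breaking bonds stand at 50% of their change in bond order at the transition state. The blind forecast that the transition state would be early does not hold: the transition state is central.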